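Look at the two molecules before anything else. The first, `Br[c:9]1[cH:8][cH:6]o[cH:1]1`, is a five-membered ring with one oxygen atom; C1 and C6 stand on either side of that oxygen, and the bromine sits on C9, the neighbour of C1. The second, `O=C1C=C(F)C(=O)[CH:4]=[CH:3]1`, is a six-membered ring with two carbonyl groups. Each of C3 and C4 is joined to one of these carbonyl carbons, and the fluorine stands on the other carbon-carbon double bond of the ring, which takes no part.

What has to happen to reach `O=C1C=C(F)C(=O)[C@H:4]2[C@@H:1]3O[C@@H:6]([CH:8]=[C:9]3Br)[C@@H:3]12`? Two new bonds are needed: C6-C3 forms and C1-C4 forms. C3-C4 drops to a single bond, as you can see in the product. In the five-membered ring, C8-C9 rises to a double bond, and it still carries the bromine. At the saddle point the reacting atoms form a ring of six atoms, and the approach is endo.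

Now you need an energy, and an energy needs a convention. Here it is: the level is B3LYP-D3(BJ)/def2-SVP in the gas phase and the energies are given in electronic energy, unless something else is named; a barrier is counted from the separated molecules. The saddle point and the minima on both sides were optimised at that level; the two remaining levels are single points on those geometries.

How far does the barrier of this step differ once you name another level? Which way does each shift go? Take the level with the related name to begin with: going from B3LYP-D3(BJ)/def2-SVP to B3LYP/6-31G(d)//B3LYP-D3(BJ)/def2-SVP, in electronic energy in the gas phase, raises the barrier, counted from the separated molecules, by 11.6 kcal/mol. Then turn to the third level: going from B3LYP-D3(BJ)/def2-SVP to ωB97X-D/def2-SVP//B3LYP-D3(BJ)/def2-SVP, in electronic energy in the gas phase, raises the barrier, counted from the separated molecules, by 1.4 kcal/mol.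

And the barriers themselves, level by level? For this saddle point, the barrier in electronic energy above the separated molecules in the gas phase, always with the saddle point and the minima on both sides as optimised at B3LYP-D3(BJ)/def2-SVP, comes to 10.2 kcal/mol at B3LYP-D3(BJ)/def2-SVP, 21.8 kcal/mol at B3LYP/6-31G(d) and 11.6 kcal/mol at ωB97X-D/def2-SVP.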